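How high a barrier stands in front of this ring closure? Let us put the step on the board: `Cc1c([c:6]c(c(C(COc2ccc(cc2)C)=O)c1)O)OC[CH:5]=[CH2:3]>>Cc1cc(c([c:6]2c1OC[C@@H:5]2[CH2:3])O)C(=O)COc1ccc(cc1)C`. The step is a closure of a five-membered ring by an aryl radical onto an allyl group.

We read the left side slowly. C6 is a ring carbon of the benzene ring, and it carries the unpaired electron. One of its neighbours in that ring bears the hydroxy group, and the other bears the allyloxy group. Further round the ring stand a methyl group and the ketone side chain. From the ether oxygen we count a methylene group and then C5, which is double-bonded to the terminal carbon C3.

Now the right side. C5-C6 forms, and C3-C5 turns into a single bond. The unpaired electron now sits on C3, a methylene end attached to the new ring.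

What does the transition state look like? How close are C5 and C6 there, and how much has C3-C5 stretched? We begin with the reactant, which has a C3-C5 distance of 1.32 Å at the reactant end. The transition state shows C5-C6 at 2.34 Å in the transition structure and C3-C5 measuring 1.34 Å in the transition structure. The product has C5-C6 of length 1.52 Å in the path's last minimum and C3-C5 measuring 1.49 Å at the end of the path.

That brings us to the energies. For these, the measure is gas-phase electronic energy, from the minimum at the start of the path. Energies and geometries were taken from the neural network potential OrbMol v2. So, back to our question: how high is it? The calculation gives this closure a barrier of 3.4 kcal/mol. And where does the step finish? We write beside it a reaction energy of -36.0 kcal/mol, between the path's two minima. A single initial conformer lies behind the barrier. The potential was trained to match ωB97M-V with def2-TZVPD.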